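A: Start from the drawing, `C/[C:6](=[N:4]\O[CH:5]=[CH2:3])[NH2:9]`. C6 carries a methyl group, the amino nitrogen N9 with H9 on it, and a double bond to N4. N4 is bonded to an oxygen, and that oxygen holds the vinyl group, C5 next to the oxygen and C3 at the open end.

B: And the product?

A: `[H]/[N:9]=[C:6](\C)[N:4]1O[CH:5]1[CH3:3]`. C5-N4 forms, so N4, the oxygen and C5 make a three-membered ring. N9-H9 breaks and C3-H9 forms, which turns the vinyl end into a methyl group. C6-N9 rises to a double bond, C6-N4 drops to a single bond, and C5-C3 drops to a single bond.

B: What would one say from the structures alone?

A: A forecaster worked on just that. The forecaster reasoned that a small ring with a weak bond between nitrogen and oxygen should cost much energy. It reasoned that the transition state should therefore come late and look like the product.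

B: And the sequence?

A: The forecaster thought N4 a weak nucleophile and C5 a poor target for it. It expected H9 to move toward C3 at the start, and it reasoned that this would build positive character at C5 beside the oxygen. Only then should N4 close onto C5. The forecaster pictured one transition state but two distinct stages. It also expected a very high barrier, given the costly product and a hydrogen that would pass from nitrogen to carbon.

B: Then let us walk the path. What are the conventions?

A: For the energies, what follows is electronic energy at B3LYP-D3(BJ)/def2-SVP in the gas phase wherever nothing else is named, with each barrier counted from the minimum at the reactant end of the path. For the bonds, by bond order is meant the Wiberg bond order in the IAO basis, by charge the IAO charge.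

B: Look at the ring closure and at H9 near the middle of the stretch.

A: There, at 49% of the stretch of the path in which the bonds change the electronic energy at B3LYP-D3(BJ)/def2-SVP in the gas phase is 58.1 kcal/mol above the minimum at the reactant end of the path, with C3-H9 at 2.00 Å (bond order 0.12), C5-N4 at 1.65 Å (0.54), N9-H9 at 1.06 Å (0.77).

B: Where does the saddle point come?

A: In the calculation, the transition state lies at 61% of the stretch of the path in which the bonds change. The reacting atoms form a ring of six atoms there.

B: How high is it?

A: The top of the path corresponds to a barrier in electronic energy above the minimum at the reactant end of the path at B3LYP-D3(BJ)/def2-SVP in the gas phase that comes to 58.9 kcal/mol. A single point on the same geometry yields a barrier in electronic energy above the minimum at the reactant end of the path at ωB97M-V/def2-TZVP//B3LYP-D3(BJ)/def2-SVP in the gas phase that comes to 59.8 kcal/mol.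

B: Against the height named beforehand?

A: The blind forecast of 52.0 kcal/mol for the barrier in electronic energy above the minimum at the reactant end of the path at B3LYP-D3(BJ)/def2-SVP in the gas phase came out 6.9 kcal/mol too low.

B: Now the position of that saddle point.

A: On that count, the blind forecast that the transition state would be late does not hold: judged by how far the bond changes have come, the transition state is early.

B: Past the top, the thing to watch is H9 between N9 and C3.

A: Beyond the saddle point, at 76% of the stretch of the path in which the bonds change the electronic energy at B3LYP-D3(BJ)/def2-SVP in the gas phase is 52.7 kcal/mol above the minimum at the reactant end of the path, with C3-H9 at 1.46 Å (bond order 0.53), C5-N4 at 1.52 Å (0.82), N9-H9 at 1.35 Å (0.38).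

B: Which of the three bonds gets there when?

A: By the midpoints of change, C5-N4 is half changed at 44% of the stretch of the path in which the bonds change, whereas N9-H9 is half changed at 73% of that stretch. For the two bonds to H9, along the path N9-H9 and C3-H9 change together.

B: That bears on the sequence.

A: As to the sequence, the blind forecast that N9-H9 would change before C5-N4 along the path does not hold: along the path N9-H9 lags behind C5-N4.

B: What about the number of stages?

A: The forecast that the path would run in two stages does not hold: along the path the bonds change in one stage.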